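`C/[N:8]=[C:1](\c1cccc([N+](=O)[O-])c1)[O:6][C:5](C)=O`

Notes to self on one step, reading the drawing before anything else. C1 carries a meta-nitrophenyl ring and is double-bonded to N8. N8 carries a methyl group. O6 sits on C1 and holds the acetyl group through its carbonyl carbon C5, which has its own methyl group and carbonyl oxygen. The reaction as drawn: `C/[N:8]=[C:1](\c1cccc([N+](=O)[O-])c1)[O:6][C:5](C)=O>>C[N:8]([C:1](c1cccc([N+](=O)[O-])c1)=[O:6])[C:5](C)=O`.

The step drawn here, read from left to right, is a Mumm rearrangement.

What has to change? N8-C5 forms and O6-C5 breaks. On the drawing, C1-O6 rises to a double bond and C1-N8 drops to a single bond. The nitrophenyl ring and both methyl groups keep their connections. In the product, N8 is bonded to its methyl carbon, C1 and C5.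

The forecaster pictured one cyclic transition state holding N8, C1, O6 and C5. It reasoned that the nitrophenyl group on C1 would pull electron density from N8 and make N8 a weaker nucleophile. The forecaster thought this should raise the barrier somewhat. It expected a barrier typical of concerted acyl migrations through a tight cyclic geometry. The forecaster reasoned that this tight geometry would force O6-C5 to stretch strongly. It expected N8-C5 to stay long at the transition state, with O6-C5 stretched as well. It concluded that O6-C5 should be further along than N8-C5.

Now the saddle point itself. The calculation locates it with a single imaginary frequency of 358i cm-1. Its optimised geometry has N8-C5 at 1.92 Å and O6-C5 at 1.76 Å at the transition state. On the forming bond, the forecast of 1.90 Å for N8-C5 is 0.02 Å shorter than the calculated value and counts as a hit. The forecast of 1.72 Å for O6-C5 is 0.04 Å shorter than the calculated value and counts as a hit. For scale, the path starts with O6-C5 at 1.39 Å at the reactant end of the path and closes with N8-C5 at 1.42 Å at the product end of the path.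

How far has each bond come? By bond order is meant the Wiberg bond order in the IAO basis, by charge the IAO charge, at B3LYP-D3(BJ)/def2-SVP. The saddle point has N8-C5 with a bond order of 0.41 at the transition state and O6-C5 with a bond order of 0.48. N8-C5 has covered 38% of the way to its product bond order, and O6-C5 has covered 50% of the way to its product bond order. The blind forecast that O6-C5 would be further along than N8-C5 at the transition state has the numbers leaning in its favour: they put O6-C5 ahead, though not by enough on every measure for a firm call. Around C1 the structure has C1-O6 with a bond order of 1.27 at the transition state and C1-N8 with a bond order of 1.55. Where does that put the structure on the path? The two forming and breaking bonds have made 44% of their change in bond order on average, and the saddle point is central.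

And the charge on the leaving end, O6? The path goes from a charge of -0.34 e on O6 at the reactant end of the path to a charge of -0.44 e on O6 at the transition state.

Then the energy. Unless something else is named, an energy here is an electronic energy at ωB97M-V/def2-TZVP on geometries from B3LYP-D3(BJ)/def2-SVP in the gas phase, and a barrier is counted from the minimum at the reactant end of the path. The climb comes out as a 16.9 kcal/mol barrier in electronic energy above the minimum at the reactant end of the path at ωB97M-V/def2-TZVP//B3LYP-D3(BJ)/def2-SVP in the gas phase. As for the height, the blind forecast of 29.0 kcal/mol for the barrier in electronic energy above the minimum at the reactant end of the path at ωB97M-V/def2-TZVP//B3LYP-D3(BJ)/def2-SVP in the gas phase lies 12.1 kcal/mol over the calculated value. The step ends with a reaction energy of -18.7 kcal/mol in electronic energy between the minima at the two ends of the path at ωB97M-V/def2-TZVP//B3LYP-D3(BJ)/def2-SVP in the gas phase.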